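What happens in this step, and how far does its barrier depend on the kind of calculation used?

The reaction as drawn is `CC(=O)[N-:4]/[N+:6](C)=[N:9]/C.COC[CH:1]=[CH2:8]>>COC[C@H:1]1[N:9](C)[N:6](C)[N:4](C(C)=O)[CH2:8]1`, and the groups on its reacting atoms are the place to begin: an acetyl group on N4, methyl groups on N6 and N9, and a methoxymethyl group on C1.

The step drawn here, read from left to right, is a 1,3-dipolar cycloaddition of an azimine to an alkene.

Take the azimine atom by atom. Its chain of three nitrogens runs N4, N6, N9. N4 is the end with the formal negative charge, and its acetyl group is joined to it through the carbonyl carbon. N6, the middle atom, carries the formal positive charge and a double bond to N9. N9 is the other end of the chain. The molecule as a whole is neutral.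

The alkene has its double bond between C1 and C8. C1 bears one hydrogen and a methylene group that leads on to the ether oxygen and its methyl group. C8 is the terminal methylene end, with two hydrogens.

Now the bonds. Two bonds form in this step, each from an end of the nitrogen chain to a carbon of the alkene. N9-C1 forms at the substituted carbon, and N4-C8 forms at the methylene end. N9-N6 drops to a single bond, and C1-C8 drops to a single bond.

What is new in the product is a saturated five-membered ring of three nitrogens and two carbons, free of formal charges, in which C1 is a stereocentre bearing the methoxymethyl group and C8 is a ring methylene.

The geometries come from B3LYP-D3(BJ)/def2-SVP; the barriers, electronic energies in the gas phase, count from the separated molecules. This step's barrier reads 3.3 kcal/mol at B3LYP-D3(BJ)/def2-SVP and 11.5 kcal/mol at ωB97M-V/def2-TZVP, a move by +8.2 kcal/mol. Among the 162 steps of its class computed alike the median move is +7.6 kcal/mol; between +5.4 kcal/mol and +9.4 kcal/mol lie eight of ten: this step lies inside that span. The barrier at B3LYP-D3(BJ)/def2-SVP with the class's median added came within 2.2 kcal/mol of the barrier at ωB97M-V/def2-TZVP in eight of ten or more of these steps: allow for as much on a next step of the class. On this step itself 3.3 kcal/mol with the median added gives 10.9 kcal/mol, 0.6 kcal/mol from the 11.5 kcal/mol at ωB97M-V/def2-TZVP: within that allowance; without the median added the miss is 8.2 kcal/mol; this step is one of the 162 steps counted.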